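Question: for the fragmentation `C[C:4](C)([CH2:8]O)[CH:2](N)[CH:3]=O>>C[C:4](C)=[CH:2]N.O=[CH:3][CH2:8]O`, which bonds change, how far has each come at the saddle point, and how high is the barrier?

Read the reactant `C[C:4](C)([CH2:8]O)[CH:2](N)[CH:3]=O` as drawn. C4 is a quaternary carbon that carries two methyl groups, the hydroxymethyl carbon C8 and the neighbouring carbon C2. C2 bears an amino group and the formyl carbon C3. The products are `C[C:4](C)=[CH:2]N` and `O=[CH:3][CH2:8]O`. Between the two sides C4-C8 breaks, C2-C3 breaks and C8-C3 forms, while C4-C2 rises to a double bond. The reacting atoms C2, C3, C8 and C4 form a ring of four atoms at the transition state.

The forecaster reasoned that a four-centre exchange of this kind has poor orbital overlap, so that the barrier should be very high for a closed-shell molecule. It reasoned that the amino and formyl groups would take something off that height. The forecaster argued that the amino group on C2 could stabilise positive or radical character there. It thought that the formyl group should be a good migrating group, since its pi system would let C3 bridge. The forecaster concluded that C2-C3 would be the weaker bond and should be further along than C4-C8 at the saddle point. The forecaster pictured C8 exchanging partners as in a frontside substitution, so C4-C8 was expected to be stretched as well.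

The saddle point and the energies are the RGD1 data set's: electronic energies at B3LYP-D3/TZVP in the gas phase, each side as the set optimised it, each molecule on its own. The set assigned the saddle point to this reaction with a trained classifier and reports no path followed from it at a DFT level. Bond orders (Wiberg, IAO basis) and IAO charges are ours, at B3LYP-D3(BJ)/def2-SVP on the set's geometries.

The optimised saddle point has lengths of 1.95 Å for C8-C3 and 2.41 Å for C4-C8 and 1.61 Å for C2-C3 at the transition state. For the bond at the quaternary carbon, the forecast of 2.15 Å for C4-C8 is 0.26 Å shorter than the calculated value. The forecast of 2.45 Å for C2-C3 is 0.84 Å longer than the calculated value. How far has each bond come? In shares of the change, C4-C8 stands at 76% of its change in bond order, and C2-C3 stands at 19% of its change in bond order. The new bond is next: C8-C3 stands at 54% of its change in bond order. On the two breaking bonds: the blind forecast that C2-C3 would be further along than C4-C8 at the transition state does not hold: at the transition state, C2-C3 is less advanced than C4-C8. Over all three, the three forming and breaking bonds have made 49% of their change in bond order on average at the transition state, and this is a central transition state.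

Now the energies. The calculation finds a 76.7 kcal/mol barrier above the reactant. As to that height, the blind forecast of 95.0 kcal/mol for the barrier lies 18.3 kcal/mol over the calculated value. Comparing the two sides yields a reaction energy that comes to 17.6 kcal/mol. The way back meets a 59.0 kcal/mol reverse barrier above the separate products.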